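What could the forecaster see, and what stayed hidden from it? It saw the structures, the bonds that change, the level and the medium, and it saw no number of the calculation. The step as drawn is `C[C:5]1=[N+:8]([O-:4])CCC1.c1coc([C:9]#[CH:6])c1>>C[C@:5]12CCC[N:8]1[O:4][CH:6]=[C:9]2c1ccco1`. The step drawn here, read from left to right, is a 1,3-dipolar cycloaddition of a nitrone to an alkyne. Partner A is `C[C:5]1=[N+:8]([O-:4])CCC1`, which bears O4, C5 and N8, and partner B is `[CH:6]#[C:9]c1ccco1`, which bears C6 and C9.

What can be read off the drawing? Partner A is a five-membered ring of N8, C5 and three methylene carbons. C5 carries a methyl group and is doubly bonded to N8, and N8 bears O4, with the formal positive charge on N8 and the formal negative charge on O4. In partner B the triple bond joins C9, which carries the furan ring, to C6, which carries one hydrogen. Two bonds form, C5-C9 and O4-C6, and they close a new five-membered ring of C5, C9, C6, O4 and N8. C5-N8 drops to a single bond. C9-C6 ends as a double bond. What cannot be read from the drawing is how long the new contacts are at the transition state, how much bonding they carry, and how high the climb is.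

The forecaster reasoned that C5-C9 would join a methyl-bearing carbon to the furan-bearing carbon, and it expected this bond to be the longer of the two at the transition state. O4 should reach the terminal carbon C6 with ease, so O4-C6 should be the shorter bond. For the climb the forecaster thought a triple bond would be a somewhat less willing partner than a double bond. The methyl group on C5 should add to that, and conjugation with the furan ring should work against it. Counted from the complex of the partners, the barrier would also have to include the binding of that complex. Both bonds would still be long at the transition state, and the forecaster judged it central, midway between reactants and product.

Now the calculation. How long is the carbon-carbon contact at the saddle point? The optimised structure has C5-C9 at 2.34 Å at the transition state, set beside C5-C9 at 1.52 Å at the product end of the path. The blind forecast of 2.35 Å for C5-C9 at the transition state is 0.01 Å longer than the calculated value and counts as a hit. And the carbon-oxygen contact? Here the structure shows O4-C6 at 1.95 Å, with O4-C6 at 1.34 Å at the product end of the path to compare. Concerning that distance, the blind forecast of 2.15 Å for O4-C6 at the transition state is 0.20 Å longer than the calculated value.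

What has to be known next is how much bonding each contact carries. Here by bond order is meant the Wiberg bond order in the IAO basis, by charge the IAO charge, at B3LYP-D3(BJ)/def2-SVP. The bond order of O4-C6 at the transition state, 0.40, is larger than that of C5-C9, 0.27. Among the bonds already present in the partners, the saddle point has C5-N8 with a bond order of 1.38 at the transition state, C9-C6 with a bond order of 2.35 and N8-O4 with a bond order of 1.19. How far toward the product does that place the new bonds? C5-C9 has covered 28% of the way to its product bond order at the transition state, and O4-C6 has covered 35% of the way to its product bond order. The two forming bonds have made 32% of their change in bond order on average. The path runs in one stage. On the look of the transition state, the blind forecast that the transition state would be central does not hold: the transition state is early.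

Has charge moved between the partners by that point? The calculation sets a charge of -0.55 e on O4 at the reactant end of the path beside a charge of -0.40 e on O4 at the transition state. On the alkyne side it sets a charge of -0.06 e on C9 at the reactant end of the path beside a charge of -0.17 e on C9 at the transition state. Partner A has given up 0.14 e of charge at the transition state, and partner B has taken up 0.14 e of charge at the transition state.

Energy is the remaining question. In what follows, unless something else is named, an energy here is an electronic energy with zero-point energy at ωB97M-V/def2-TZVP on geometries from B3LYP-D3(BJ)/def2-SVP in the gas phase and a barrier is counted from the complex of the two partners. What does it cost to bend each partner into its transition-state shape? The electronic distortion energy of partner A at B3LYP-D3(BJ)/def2-SVP in the gas phase, 13.3 kcal/mol, and that of partner B, 14.1 kcal/mol, are about the same. Set against that cost stands an electronic interaction energy of -21.3 kcal/mol between the two distorted partners at the transition state at B3LYP-D3(BJ)/def2-SVP in the gas phase. The 13.3 kcal/mol of electronic energy to distort partner A, the 14.1 kcal/mol of electronic energy to distort partner B and the electronic interaction energy of -21.3 kcal/mol between them add up to the barrier of 6.1 kcal/mol in electronic energy above the separated molecules at B3LYP-D3(BJ)/def2-SVP in the gas phase. How does the step end in energy? Its balance comes to a -37.3 kcal/mol reaction energy between the minima at the two ends of the path, in electronic energy with zero-point energy at ωB97M-V/def2-TZVP//B3LYP-D3(BJ)/def2-SVP in the gas phase. One question remains: how high is the climb from the complex? The calculation gives a 19.9 kcal/mol barrier above the complex of the two partners, in electronic energy with zero-point energy at ωB97M-V/def2-TZVP//B3LYP-D3(BJ)/def2-SVP in the gas phase. The blind forecast of 18.0 kcal/mol for the barrier in electronic energy with zero-point energy above the complex of the two partners at ωB97M-V/def2-TZVP//B3LYP-D3(BJ)/def2-SVP in the gas phase lies 1.9 kcal/mol under the calculated value and counts as a hit.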